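In `CC(C)(C)[C:8]1=[CH:2]CCC[C@@H:5]1[N:9]=[N+:6]=[N-:7]>>CC(C)(C)[C:8]1=[CH:5]CCC[C@H:2]1[N:7]=[N+:6]=[N-:9]`, N7-C2 has to form and N9-C5 has to break. As drawn, from left to right, this step is a [3,3]-sigmatropic shift of an allylic azide (Winstein rearrangement). The two sides of this step are mirror images of one molecule, which a drawing without stereo marks does not show: the step is degenerate. The ring of the drawn molecule has six carbon atoms. The azide group stands on C5 in the reactant and on C2 in the product, and the tert-butyl group stands on C8, the carbon between them. C5-C8 rises to a double bond and C8-C2 drops to a single bond in the same step. N9 is bonded to C5 in the reactant, N7 is bonded to C2 in the product, and N6 stays in the middle of the azide chain. How long are the two reacting bonds at the saddle point, and which of them changes first? Where between the two ends does the saddle point lie, and how high is it?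

The path starts from N9-C5 measuring 1.50 Å at the reactant end of the path and arrives at N7-C2 measuring 1.50 Å at the product end of the path. Between these ends, the saddle point has 2.21 Å for N7-C2 and 2.16 Å for N9-C5 at the transition state. For the extent of change, charges are IAO charges and bond orders are Wiberg bond orders in the IAO basis, at B3LYP-D3(BJ)/def2-SVP. The calculation finds a bond order of 0.30 for N7-C2 at the transition state and a bond order of 0.32 for N9-C5. N7-C2 stands at 32% of its change in bond order, and N9-C5 stands at 65% of its change in bond order. At the transition state, N9-C5 is further along than N7-C2, and along the path N9-C5 changes before N7-C2. The optimised structure carries a synchronicity of 0.66 at the transition state. In the carbon frame, the same structure has a bond order of 1.41 for C5-C8 at the transition state and a bond order of 1.44 for C8-C2. In the azide chain, it has a bond order of 1.92 for N6-N7 and a bond order of 1.89 for N9-N6. The transition state is central, and the path runs in one stage.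

Now the energies: the level is ωB97M-V/def2-TZVP//B3LYP-D3(BJ)/def2-SVP in the gas phase and the energies are given in electronic energy, unless something else is named; a barrier is counted from the minimum at the reactant end of the path. The step has a barrier in electronic energy above the minimum at the reactant end of the path at ωB97M-V/def2-TZVP//B3LYP-D3(BJ)/def2-SVP in the gas phase that comes to 26.3 kcal/mol. It closes with a reaction energy in electronic energy between the minima at the two ends of the path at ωB97M-V/def2-TZVP//B3LYP-D3(BJ)/def2-SVP in the gas phase that comes to 0.0 kcal/mol.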